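`CCOc1cccc([C:6]2=[CH:4][C:1](=[O:2])[C:7](=[O:9])[O:3]2)c1>>CCOc1cccc([C:6]([CH:4]=[C:1]=[O:2])=[O:3])c1.[C-:7]#[O+:9]`

`c1cc(-c2ccncc2)cc([C:6]2=[CH:4][C:1](=[O:2])[C:7](=[O:9])[O:3]2)c1>>c1cc(-c2ccncc2)cc([C:6]([CH:4]=[C:1]=[O:2])=[O:3])c1.[C-:7]#[O+:9]`

The two reactions drawn here belong to one class: read from left to right, each is a loss of carbon monoxide from a furan-2,3-dione to an alpha-oxoketene.

Both the ethoxy member and the 4-pyridyl member keep the same core, a five-membered furan-2,3-dione ring made of O3, C7, C1, C4 and C6. C1 and C7 are neighbouring carbonyl carbons, bearing O2 and O9; O3 is the ring oxygen, bonded to C7 and C6; C6 and C4 share the ring's carbon-carbon double bond, and C4 carries a hydrogen. A benzene ring stands on C6. In both reactions two bonds break, O3-C7 and C7-C1, and no new bond forms between separate atoms. The ring opens at O3-C7, C7 leaves with O9, and C7-O9 rises to a triple bond. O3-C6 rises to a double bond, C4-C6 drops to a single bond, and C1-C4 rises to a double bond. The products are carbon monoxide and an alpha-oxoketene, in which C6 is a ketone carbon bearing the benzene ring and C4, and C4, C1 and O2 form the ketene chain. The one change between the members lies on the benzene ring. The ethoxy member has an ethoxy group there, bonded through its oxygen; the 4-pyridyl member has a 4-pyridyl group, bonded through the ring carbon opposite the pyridine nitrogen. In each member the group stands meta to the ring carbon that bears C6. It sits on no atom that gains or gives up a bond and on no atom next to one, further off along the benzene ring.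

Either member's barrier starts from the reactant at its lowest located minimum; gaps of 1.0 kcal/mol or less are left uncalled; the kind of energy and the level stay the same throughout: electronic energy, at B3LYP-D3(BJ)/def2-SVP; both media are asked on one set of geometries, optimised in the gas phase.

In the gas phase one finds a barrier of 29.8 kcal/mol for the ethoxy member and of 28.1 kcal/mol for the 4-pyridyl member: the 4-pyridyl member has the lower one, by 1.7 kcal/mol.

The barriers in a conductor-like polarizable continuum model of acetonitrile are 33.1 kcal/mol for the ethoxy member and 31.6 kcal/mol for the 4-pyridyl member: the 4-pyridyl member has the lower one, by 1.5 kcal/mol.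

The ethoxy member's barrier moves by +3.3 kcal/mol from the gas phase to the conductor-like model of acetonitrile, the 4-pyridyl member's by +3.5 kcal/mol; the gap, the 4-pyridyl member's barrier less the ethoxy member's, goes from -1.7 kcal/mol to -1.5 kcal/mol: a move of 0.2 kcal/mol.

Over 345 counted pairs, made of 238 reactions of this class, the median size of a barrier's move is 3.0 kcal/mol, that of a gap's move 0.4 kcal/mol; 0.9 kcal/mol or less holds for eight of ten gaps; the order that is called in the gas phase, in 196 pairs, stands in the conductor-like model of acetonitrile in 183, is turned round in none and is too close to call in 13; this pair is one of those counted.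

As for a further pair of this class, carry the gap over from the gas phase to the conductor-like model of acetonitrile unchanged and allow 0.9 kcal/mol, which covers eight cases of ten; the barriers themselves move at least twice as far: 3.0 kcal/mol in the median against 0.4 kcal/mol; these numbers are on the change of medium alone, not on how true the continuum model is.

Here the gap moves by 0.2 kcal/mol and so lies within the 0.9 kcal/mol that eight of ten keep; and the order stands: the lower barrier is the 4-pyridyl member's in the gas phase and in the conductor-like model of acetonitrile.

How often such an estimate holds was counted on some computed cases of the class; for further cases it may hold less often.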